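`C[CH:8](N)[NH:9][C:6](C)(C)[CH2:4]C`

An amino group, a methyl group and one hydrogen, H8, sit on C8, two methyl groups and an ethyl group sit on C6, and N9 links those two carbons: `C[CH:8](N)[NH:9][C:6](C)(C)[CH2:4]C>>C/[C:8](N)=[NH+:9]\[C-:6](C)C.C[CH3:4]`. In this step, as in every member of its class, a carbon-hydrogen bond forms, a carbon-carbon bond breaks, a carbon-hydrogen bond breaks and a carbon-nitrogen single bond becomes a double bond; the members are steps that start from one molecule, all from two public data sets and recomputed here. For the class it counts which bonds change and which of them share an atom, nothing else in the molecule; no member has more than 10 non-hydrogen atoms. The starting material `C[CH2:4][C:6](C)(C)[NH:9][CH:8](C)N` is one neutral molecule with a secondary amine at N9, which carries one hydrogen of its own, and the amino group on C8 is a primary one. C6 has no hydrogen, and it holds the ethyl group through C4, the methylene carbon of that group. C4 bears two hydrogens and a methyl group besides its bond to C6. H8 is the hydrogen that changes partner in this step, from C8 to C4. The C8-H8 bond breaks and the C4-H8 bond forms, and the C6-C4 bond breaks in the same step. The fragment around C4 now has three hydrogens and a methyl group, and it is ethane, `CC`. The other product, `C/[C:8](N)=[NH+:9]\[C-:6](C)C`, is drawn with a double bond between C8 and N9, which is new, and a formal positive charge on N9. C8 there bears the amino group and the methyl group beside that double bond, and C6 bears two methyl groups, N9 and a formal negative charge. Both barriers count from the minimum at the reactant end of the path, at B3LYP-D3(BJ)/def2-SVP, with geometries and harmonic frequencies of that level, as an ideal gas at 298.15 K and 1 atm; in this class one molecule passes through the saddle point. To reach a free energy of activation the electronic barrier is corrected for zero-point energy, for thermal enthalpy and, through minus the temperature times its change, for entropy. A correction of -6.7 kcal/mol leads from this step's barrier of 75.9 kcal/mol in electronic energy to 69.2 kcal/mol in free energy. Taken alone the entropy term amounts to -1.1 kcal/mol; with one molecule, translation is kept and rotation nearly so, and what changes is vibration. -6.3 kcal/mol is the median correction over 69 of the class's steps, and -7.3 kcal/mol to -4.1 kcal/mol holds four in five of them; the step told here lies inside that range. For a further step of the class: its electronic barrier less 6.3 kcal/mol, margin 2.2 kcal/mol: enough in at least four of five counted steps. The rule's answer for this step is 69.6 kcal/mol, the calculated barrier 69.2 kcal/mol; they part by 0.4 kcal/mol: inside the margin. B3LYP-D3(BJ)/def2-SVP puts this step's electronic barrier too low: on the same geometries ωB97M-V/def2-TZVP gives 85.1 kcal/mol.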